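The ring of atoms in which the bonds change counts four atoms at the saddle point of `C[C:2](=O)[OH:6].CC1C[CH:5]1C>>CC1C[C:5]1(C)[C:2](C)=O.[OH2:6]`: C5, C2, O6 and H5. This step is classed by the bonds that change in it: a carbon-carbon bond forms, a hydrogen-oxygen bond forms, a carbon-hydrogen bond breaks and a carbon-oxygen bond breaks; the other members are steps that start from two molecules, taken from a public data set and computed anew, that share this pattern. The class takes in which changing bonds share an atom and leaves out all else in a structure; in size the members go up to 10 non-hydrogen atoms.

One molecule is acetic acid, `C[C:2](=O)[OH:6]`: its carboxyl carbon C2 bears a methyl group, a doubly bonded oxygen and the hydroxyl oxygen O6, and O6 carries a hydrogen of its own. The other molecule, `CC1C[CH:5]1C`, is a cyclopropane with methyl groups on two neighbouring ring carbons. C5 is one of these two carbons: it bears a methyl group and the hydrogen H5, and its remaining two bonds run to the other ring carbons. One of those neighbours bears the second methyl group and a hydrogen, and the other is a methylene carbon. The carbon-oxygen bond that breaks is C2-O6, the single bond from the carboxyl carbon to the hydroxyl oxygen. The carbon-hydrogen bond that breaks is C5-H5, at the ring carbon. The new bond C5-C2 joins the ring carbon to the carboxyl carbon, and the new bond H5-O6 joins the hydrogen to the oxygen. The products are the ketone `C[C:2](=O)[C:5]1(C)CC1C`, in which C5 now bears an acetyl group in place of H5, and water, `[OH2:6]`, in which O6 bears the former H5 beside its own hydrogen.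

One level throughout, B3LYP-D3(BJ)/def2-SVP, gas phase, geometries and harmonic frequencies included; in this class two molecules meet at the saddle point; each barrier is taken from the separated molecules. Zero-point energy is what a molecule's vibrations keep at absolute zero; a barrier takes in its change from starting point to saddle point. This step's barrier goes from 70.0 kcal/mol in electronic energy to 67.3 kcal/mol with zero-point energy: by -2.7 kcal/mol. Four in five of 71 counted steps of the class show a correction from -4.0 kcal/mol to -2.1 kcal/mol, median -3.0 kcal/mol; this step's correction lies inside that range. On a further step of the class take 3.0 kcal/mol off the electronic barrier and keep a margin of 1.0 kcal/mol: that held in at least four of five counted steps. Checked on this step itself: 67.0 kcal/mol from the rule, 67.3 kcal/mol from the calculation, a distance of 0.3 kcal/mol, inside the margin.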